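The isobutyl member: `CC(C)C/[CH:8]=[CH:2]/[CH2:4][SiH:3](C)C>>CC(C)C[C@H:8]([CH:2]=[CH2:4])[SiH:3](C)C`. The dimethoxymethyl member: `COC(OC)/[CH:8]=[CH:2]/[CH2:4][SiH:3](C)C>>COC(OC)[C@H:8]([CH:2]=[CH2:4])[SiH:3](C)C`. As drawn, from left to right, either reaction is a 1,3-silyl shift of an allylsilane.

Same in both: a three-carbon allyl chain, C4, C2 and C8, with a dimethylsilyl group on the methylene end C4; Si3 carries two methyls and one hydrogen. In each reactant, C2 and C8 share the double bond, and C4 is a saturated carbon joined to C2 by a single bond. The bond changes are the same too. Si3-C8 forms and Si3-C4 breaks, so silicon ends up on the other end of the chain. C4-C2 rises to a double bond and C2-C8 drops to a single bond. The two methyls and the hydrogen on silicon stay as they are.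

The one changed group is the substituent on C8. In the isobutyl member it is an isobutyl chain, joined to C8 through its methylene carbon. In the dimethoxymethyl member it is a single carbon bearing one hydrogen and two methoxy groups. Either way, it sits directly on the atom that gains the bond to silicon. Each product is again an allylsilane, now branched: C8 carries silicon, hydrogen, the varied group and a vinyl group made of C2 and C4.

The zero of both barriers is the reactant at its lowest located minimum; the barriers are given in electronic energy, all of them at B3LYP-D3(BJ)/def2-SVP; which barrier is the lower is said only for gaps over 1.0 kcal/mol; the geometries come from the gas phase for both media. In the gas phase the barrier is 51.3 kcal/mol for the isobutyl member and 49.3 kcal/mol for the dimethoxymethyl member: the two lie 2.0 kcal/mol apart, and the dimethoxymethyl member has the lower barrier. In a conductor-like polarizable continuum model of toluene the calculation gives 51.0 kcal/mol for the isobutyl member and 49.1 kcal/mol for the dimethoxymethyl member; between the two lies a gap of 1.9 kcal/mol, the dimethoxymethyl member being the lower. The change from the gas phase to the conductor-like model of toluene moves the isobutyl member's barrier by -0.3 kcal/mol and the dimethoxymethyl member's by -0.2 kcal/mol; the dimethoxymethyl member's barrier less the isobutyl member's makes a gap of -2.0 kcal/mol before the change and of -1.9 kcal/mol after, a move of 0.1 kcal/mol. With 245 pairs of 186 reactions of this class counted, a gap moves by 0.2 kcal/mol in the median where a barrier moves by 0.6 kcal/mol (sizes alone), and by 0.5 kcal/mol or less in eight pairs of ten; 158 of the pairs have a gap that is called in the gas phase: in the conductor-like model of toluene the order is kept in 154 of these, turned round in none and too close to call in 4; this pair is among those counted. If a further pair of this class is in question, the estimate of the gap in the conductor-like model of toluene is the gap in the gas phase, to within 0.5 kcal/mol in eight cases of ten; the barriers themselves move at least twice as far: 0.6 kcal/mol in the median against 0.2 kcal/mol; these numbers are on the change of medium alone, not on how true the continuum model is. The gap of this pair moves by 0.1 kcal/mol, which lies within the 0.5 kcal/mol that covers eight cases of ten; the dimethoxymethyl member has the lower barrier in the gas phase and in the conductor-like model of toluene alike: the order holds.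

How often such an estimate holds was counted on some computed cases of the class; for further cases it may hold less often.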